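The chloro member is drawn as `C[C:2](C#N)=[N+:4]=[N-:1].Cl[C:9]#[CH:6]>>C[C@:2]1(C#N)[N:4]=[N:1][CH:6]=[C:9]1Cl`, the cyano member as `C[C:2](C#N)=[N+:4]=[N-:1].N#C[C:9]#[CH:6]>>C[C@:2]1(C#N)[N:4]=[N:1][CH:6]=[C:9]1C#N`. The two reactions shown share their class: either one, taken from left to right as drawn, is a 1,3-dipolar cycloaddition of a diazo compound to an alkyne.

The single change between the two structures is the group on C9: a chlorine atom in the chloro member, a cyano group in the cyano member. The left-hand side of each reaction holds two separate molecules. One is the diazo compound, with the chain C2, N4, N1, double bonds from C2 to N4 and from N4 to N1, a formal positive charge on N4 and a formal negative charge on N1. The other is the terminal alkyne, whose triple bond joins C9 to C6, with a hydrogen atom on C6. The right-hand side of each reaction holds one molecule, built around a ring of five atoms: C2, N4, N1, C6 and C9. Two bonds are new there, C2-C9 and N1-C6, and no bond of the left-hand side is gone. C2-N4 drops to a single bond, and C9-C6 drops to a double bond. The formal charges on N4 and N1 are gone. The varied group stands on C9 on both sides, directly on an atom whose bonds change. On the right-hand side, C9 is a ring atom bonded to C2 and C6, and N1 lies two bonds from C9.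

Both reaction energies are defined alike: the difference between the separate, relaxed molecules of the two sides, with the left-hand side subtracted; structures are not part of the comparison: reactants and products are the gas-phase ones in both media; which member has the lower, that is the more negative, reaction energy is said only for differences above 1.0 kcal/mol; the four reaction energies are electronic energies, computed at B3LYP-D3(BJ)/def2-SVP. In the gas phase, -52.4 kcal/mol is computed as the reaction energy of the chloro member, -45.2 kcal/mol as that of the cyano member; the chloro member's reaction energy is the lower of the two, by 7.2 kcal/mol. In a conductor-like polarizable continuum model of toluene the chloro member shows a reaction energy of -52.3 kcal/mol, the cyano member one of -45.2 kcal/mol: the chloro member is lower in reaction energy by 7.1 kcal/mol. On paper, the cyano member's reaction forwards and the chloro member's backwards add up to an exchange, whose energy is the cyano member's reaction energy less the chloro member's. Putting the conductor-like model of toluene in place of the gas phase shifts the chloro member's reaction energy by +0.1 kcal/mol and the cyano member's by 0.0 kcal/mol; the difference was +7.2 kcal/mol and becomes +7.1 kcal/mol: a change of 0.1 kcal/mol. For 329 pairs from 315 reactions of the class, 0.3 kcal/mol is the median size of a difference's change, 0.5 kcal/mol that of a reaction energy's shift; in eight pairs out of ten the change is 0.8 kcal/mol or less; ranking is possible in the gas phase for 261 pairs: in the conductor-like model of toluene the ranking comes out the same in 241, opposite in none, too close to call in 20; this pair is part of that count. For a pair of the class that was not counted, take the difference in the conductor-like model of toluene to be its value in the gas phase: within 0.8 kcal/mol of that value eight times out of ten; the lower member stays the lower in 241 of 261 pairs that can be ranked; single reaction energies are shifted more, but less than twice as much: 0.5 kcal/mol against 0.3 kcal/mol in the median; the counts compare one setting with the other and give no verdict on the continuum model. The rule, applied to this pair, misses by 0.1 kcal/mol, within the 0.8 kcal/mol allowed; the chloro member stays the lower member, in the gas phase and in the conductor-like model of toluene.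

How often such an estimate holds was counted on some computed cases of the class; for further cases it may hold less often.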